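The forecaster saw the two drawn structures, the list of bonds that change, the level of theory and the medium; it saw no energy, no length and no bond order from the calculation. The reactant is `C=[C:3](C)[C:6](C)(O)[N:9]=[C:7]=O` and the product is `C=[C:3](C)[C:7](=O)/[N:9]=[C:6](/C)O`. In the reactant, C6 carries four different neighbours: the isopropenyl carbon C3, a methyl group, a hydroxyl group and the nitrogen N9 of the isocyanate group. N9 is joined in turn to C7, which bears the terminal oxygen. In the product, C3 is attached to C7, now a carbonyl carbon, and C6 keeps its methyl and hydroxyl groups. The bookkeeping is read directly off the drawings. C3-C7 forms. C6-C3 breaks. C6-N9 rises to a double bond. N9-C7 drops to a single bond. The isopropenyl group therefore moves from one neighbour of N9 to the other, and the reacting atoms C3, C6, N9 and C7 make up a ring of four atoms at the transition state.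

From these structures the forecaster reasoned toward a barrier. The forecaster argued that a ring of this size and the cleavage of an ordinary carbon-carbon single bond should make the step costly. It reasoned further that the lone pairs of the hydroxyl oxygen and of N9 would feed electron density into C6 while C3 departs. The forecaster pictured C7 as a ready acceptor for a carbon that leaves with its bonding pair. The forecaster concluded that these two effects should keep the cost beneath that of an unassisted shift of the same type. On geometry, the forecaster thought that both changes at the single migrating carbon should happen in one roughly even motion. It reasoned that the migrating carbon would bridge the two termini at stretched distances on both sides, with the breaking contact expected to be the longer of the two. The forecaster expected a transition state in the middle of the path.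

The geometry of the optimised saddle point comes first. The departing bond starts from C6-C3 at 1.54 Å at the reactant end of the path. In the four-membered arrangement the calculation finds C6-C3 at 2.04 Å at the transition state. On this distance, the forecast of 2.12 Å for C6-C3 was 0.08 Å too long, which counts as a hit. The other bridging contact belongs to the new bond, and the saddle point shows C3-C7 at 1.82 Å; its end value is C3-C7 at 1.50 Å at the product end of the path. The blind forecast of 2.05 Å for C3-C7 at the transition state was 0.23 Å too long.

How far has each bond come at this point? A convention is needed to answer: by bond order is meant the Wiberg bond order in the IAO basis, by charge the IAO charge, at B3LYP-D3(BJ)/def2-SVP. The computed structure has a bond order of 0.53 for C3-C7 at the transition state and a bond order of 0.38 for C6-C3. The two bonds within the ring that only change their order show a bond order of 1.09 for C6-N9 and a bond order of 1.48 for N9-C7. Expressed as progress, C3-C7 stands at 53% of its change in bond order, and C6-C3 stands at 61% of its change in bond order. For the pair, the two forming and breaking bonds have made 57% of their change in bond order on average, and the analysis assigns a synchronicity of 0.93 at the transition state. As to the course of the motion, the path has a single stage. Regarding the place of the saddle point along the path, the blind forecast that the transition state would be central holds: the transition state is central.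

The energies remain, and they need their convention: barriers are counted from the minimum at the reactant end of the path; unless something else is named they are given in electronic energy, in the gas phase, at ωB97M-V/def2-TZVP//B3LYP-D3(BJ)/def2-SVP. Between the two minima the calculation gives a -1.6 kcal/mol reaction energy in electronic energy between the minima at the two ends of the path at ωB97M-V/def2-TZVP//B3LYP-D3(BJ)/def2-SVP in the gas phase. The climb to the four-membered saddle point appears as a barrier in electronic energy above the minimum at the reactant end of the path at ωB97M-V/def2-TZVP//B3LYP-D3(BJ)/def2-SVP in the gas phase that comes to 66.3 kcal/mol. Against that value, the blind forecast of 27.0 kcal/mol for the barrier in electronic energy above the minimum at the reactant end of the path at ωB97M-V/def2-TZVP//B3LYP-D3(BJ)/def2-SVP in the gas phase was 39.3 kcal/mol too low.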